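I look at the reaction as drawn: `Br[C:4]([CH:9]=[CH2:5])=[CH2:1].COC(=O)[C:2](SC)=[CH2:7]>>COC(=O)[C@@:2]1(SC)[CH2:1][C:4](Br)=[CH:9][CH2:5][CH2:7]1`. C2 carries two groups, the ester group and the methylthio group. Its neighbour C7 is a methylene end that carries only hydrogen. In the other molecule, bromine sits on C4. C4 is next to the methylene end C1, and C9 links C4 to the other methylene end, C5. C9 carries only hydrogen.

Now I pair the ends. C5-C7 forms. C1-C2 forms. C1, C4, C9, C5, C7 and C2 make a ring of six atoms, so the product holds all three groups on one ring. C9-C4 rises to a double bond. C4-C1 drops to a single bond. C5-C9 drops to a single bond. C7-C2 drops to a single bond. As drawn, from left to right, this step is a Diels-Alder reaction.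

That fixes the bonds and leaves the energy open. What is the barrier of this step? Which number do I mean when I say it? How far does it move with the kind of energy, and how far with the level of theory?

Barriers are counted from the separated molecules; unless something else is named they are given in electronic energy, in the gas phase, at ωB97M-V/def2-TZVP//B3LYP-D3(BJ)/def2-SVP. I take the plain number. The calculation arrives at a barrier in electronic energy above the separated molecules at ωB97M-V/def2-TZVP//B3LYP-D3(BJ)/def2-SVP in the gas phase that comes to 15.2 kcal/mol.

Now the kind of energy, one term at a time. Zero-point energy is the vibrational energy that a molecule keeps even at absolute zero. With that term in, I write a barrier in electronic energy with zero-point energy above the separated molecules at ωB97M-V/def2-TZVP//B3LYP-D3(BJ)/def2-SVP in the gas phase that comes to 16.7 kcal/mol. Enthalpy is next, and I read a barrier in enthalpy above the separated molecules at ωB97M-V/def2-TZVP//B3LYP-D3(BJ)/def2-SVP in the gas phase that comes to 16.1 kcal/mol. Then free energy, with harmonic modes, where I read a barrier in free energy (harmonic, 1 atm) above the separated molecules at ωB97M-V/def2-TZVP//B3LYP-D3(BJ)/def2-SVP in the gas phase that comes to 30.4 kcal/mol. Grimme's treatment of the low modes gives a barrier in free energy (low modes after Grimme, 1 atm) above the separated molecules at ωB97M-V/def2-TZVP//B3LYP-D3(BJ)/def2-SVP in the gas phase that comes to 31.2 kcal/mol. One switch remains, the standard state. With harmonic modes I now have a barrier in free energy (harmonic, 1 M) above the separated molecules at ωB97M-V/def2-TZVP//B3LYP-D3(BJ)/def2-SVP in the gas phase that comes to 28.5 kcal/mol. With the low modes after Grimme I have a barrier in free energy (low modes after Grimme, 1 M) above the separated molecules at ωB97M-V/def2-TZVP//B3LYP-D3(BJ)/def2-SVP in the gas phase that comes to 29.3 kcal/mol.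

Now I hold the structures still and change only the level. Keeping the structures of the saddle point and of the minima on both sides as B3LYP-D3(BJ)/def2-SVP gave them, the barrier in electronic energy above the separated molecules in the gas phase is 6.2 kcal/mol at B3LYP-D3(BJ)/def2-SVP, 13.4 kcal/mol at M06-2X/def2-TZVP, 11.6 kcal/mol at ωB97X-D/def2-SVP and 15.2 kcal/mol at ωB97M-V/def2-TZVP. I set the two shifts beside that. Going from B3LYP-D3(BJ)/def2-SVP to M06-2X/def2-TZVP//B3LYP-D3(BJ)/def2-SVP, in electronic energy in the gas phase, raises the barrier, counted from the separated molecules, by 7.2 kcal/mol. Going from B3LYP-D3(BJ)/def2-SVP to ωB97X-D/def2-SVP//B3LYP-D3(BJ)/def2-SVP, in electronic energy in the gas phase, raises the barrier, counted from the separated molecules, by 5.4 kcal/mol.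

Where does the step lead? I note a reaction energy of -38.1 kcal/mol in electronic energy between the minima at the two ends of the path at B3LYP-D3(BJ)/def2-SVP in the gas phase. The step ends with a reaction energy of -39.9 kcal/mol in electronic energy between the minima at the two ends of the path at ωB97M-V/def2-TZVP//B3LYP-D3(BJ)/def2-SVP in the gas phase.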